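In `COC(=O)CC[S:9]C`, the sulfur S9 carries a methyl group on one side and, on the other, a two-carbon chain that ends in a methyl ester group. In `C1CC1[CH2:7][Cl:3]`, C7 is a methylene carbon that bears Cl3 and is bonded to a cyclopropyl group. That cyclopropyl group is a three-membered carbon ring. The reaction as drawn is `COC(=O)CC[S:9]C.C1CC1[CH2:7][Cl:3]>>COC(=O)CC[S@@+:9](C)[CH2:7]C1CC1.[Cl-:3]`. Across the arrow, S9-C7 forms and C7-Cl3 breaks, in the same step. The step drawn here, read from left to right, is a bimolecular alkylation of a sulfide by an alkyl halide to a sulfonium salt. On the right of the arrow, S9 bears a positive formal charge and three carbon substituents, and Cl3 stands alone as chloride.

From these structures the forecaster reasoned that S9 would attack C7 from the side opposite to Cl3. The forecaster expected a single transition state on the path. It reasoned that the two bond changes would be coupled, with neither bond clearly ahead of the other. The forecaster argued that the ion pair would lie uphill of the neutral complex in electronic energy, and it concluded that the transition state would be central. The forecaster judged the barrier from a neutral sulfide meeting a primary alkyl chloride with a branched neighbour, and it guessed a definite figure.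

In what follows, energies are given in electronic energy at B3LYP-D3(BJ)/ma-def2-SVP (with p functions on hydrogen) in a conductor-like polarizable continuum model of acetonitrile, unless something else is named, and a barrier is counted from the complex of the two partners; the geometries were optimised in that medium too. By bond order is meant the Wiberg bond order in the IAO basis.

The two bonds to follow along the path are S9-C7 and C7-Cl3. 1% into the stretch of the path in which the bonds change, the electronic energy at B3LYP-D3(BJ)/ma-def2-SVP (with p functions on hydrogen) in a conductor-like polarizable continuum model of acetonitrile stands at 4.8 kcal/mol above the complex of the two partners; S9-C7 is 3.12 Å long (bond order 0.03), C7-Cl3 is 1.97 Å long (0.84).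

Where does the transition state lie? The transition state comes at 48% of the stretch of the path in which the bonds change. The blind forecast that the transition state would be central holds: judged by how far the bond changes have come, the transition state is central.

What do S9-C7 and C7-Cl3 look like at that point? 48% into the stretch of the path in which the bonds change, the electronic energy at B3LYP-D3(BJ)/ma-def2-SVP (with p functions on hydrogen) in a conductor-like polarizable continuum model of acetonitrile stands at 14.4 kcal/mol above the complex of the two partners; S9-C7 is 2.63 Å long (bond order 0.30), C7-Cl3 is 2.54 Å long (0.32).

The height of this saddle point is the next quantity. The calculation finds a barrier of 14.4 kcal/mol in electronic energy above the complex of the two partners at B3LYP-D3(BJ)/ma-def2-SVP (with p functions on hydrogen) in a conductor-like polarizable continuum model of acetonitrile. Beside it stands a barrier of 23.2 kcal/mol in electronic energy above the complex of the two partners at ωB97M-V/def2-TZVP//B3LYP-D3(BJ)/ma-def2-SVP (with p functions on hydrogen) in a conductor-like polarizable continuum model of acetonitrile. For the height itself, the blind forecast of 25.0 kcal/mol for the barrier in electronic energy above the complex of the two partners at B3LYP-D3(BJ)/ma-def2-SVP (with p functions on hydrogen) in a conductor-like polarizable continuum model of acetonitrile lies 10.6 kcal/mol over the calculated value.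

The pair S9-C7 and C7-Cl3 comes up once more on the other side of the saddle point. 77% into the stretch of the path in which the bonds change, the electronic energy at B3LYP-D3(BJ)/ma-def2-SVP (with p functions on hydrogen) in a conductor-like polarizable continuum model of acetonitrile stands at 9.9 kcal/mol above the complex of the two partners; S9-C7 is 2.27 Å long (bond order 0.65), C7-Cl3 is 2.87 Å long (0.09). At 77% of that stretch the path is not yet at its end: the energy there lies 17.4 kcal/mol above the minimum at the product end of the path. The calculation gives a -7.5 kcal/mol reaction energy in electronic energy between the minima at the two ends of the path at B3LYP-D3(BJ)/ma-def2-SVP (with p functions on hydrogen) in a conductor-like polarizable continuum model of acetonitrile. The blind forecast that the ion pair would lie uphill of the neutral complex does not hold at this level. The blind forecast that the path would run in one stage holds: the path has a single stage. The sequence of the two bond changes remains: the forecast that the two bonds would change together along the path is one that the numbers lean against: they put the breaking of C7-Cl3 ahead of the forming of S9-C7, though not by enough on every measure for a firm call.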